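`C=[C:8](C)[NH:9][N:3](C)[CH3:4]`

Two bonds have to break here, C4-H4 and N9-C8, and one new bond, C8-H4, forms. The starting material is `C=C(C)NN(C)C`, or with its labels `C=[C:8](C)[NH:9][N:3](C)[CH3:4]`. N9 carries one hydrogen and links the propenyl carbon C8 to N3, and N3 carries two methyl groups, one of which is C4 with H4 on it. The hydrogen H4 has to travel from that methyl carbon to C8, while C8 lets go of N9. What leaves is propene, `C=CC`, and what stays is the fragment `[H]/[N:9]=[N+:3](\[CH2-:4])C`, drawn with a positive charge on N3, a negative charge on C4 and a double bond between N3 and N9. In the drawn structures N3-N9 rises to a double bond.

At the saddle point the reacting atoms C4, H4, C8, N9 and N3 form a ring of five atoms. The whole reaction is `C=[C:8](C)[NH:9][N:3](C)[CH3:4]>>[H]/[N:9]=[N+:3](/C)[CH2-:4].C=[CH:8]C`.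

A neutral molecule falls apart into an alkene and a fragment with separated charges. How high is the climb to that five-membered saddle point? How does the number move when the same geometries are handed to another level? For everything below, energies are given in electronic energy at B3LYP-D3(BJ)/def2-SVP in the gas phase, unless something else is named, and a barrier is counted from the minimum at the reactant end of the path.

At the level where the geometries were found, the calculation gives a 70.8 kcal/mol barrier in electronic energy above the minimum at the reactant end of the path at B3LYP-D3(BJ)/def2-SVP in the gas phase. The energy cost of the overall change comes out as a 31.3 kcal/mol reaction energy in electronic energy between the minima at the two ends of the path at B3LYP-D3(BJ)/def2-SVP in the gas phase.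

Two other levels remain. For the climb the calculation gives a 76.8 kcal/mol barrier in electronic energy above the minimum at the reactant end of the path at M06-2X/def2-TZVP//B3LYP-D3(BJ)/def2-SVP in the gas phase. As a shift, going from B3LYP-D3(BJ)/def2-SVP to M06-2X/def2-TZVP//B3LYP-D3(BJ)/def2-SVP, in electronic energy in the gas phase, raises the barrier, counted from the minimum at the reactant end of the path, by 6.0 kcal/mol. Between the end points the same level gives a 33.2 kcal/mol reaction energy in electronic energy between the minima at the two ends of the path at M06-2X/def2-TZVP//B3LYP-D3(BJ)/def2-SVP in the gas phase.

The remaining level gives a 75.9 kcal/mol barrier in electronic energy above the minimum at the reactant end of the path at ωB97M-V/def2-TZVP//B3LYP-D3(BJ)/def2-SVP in the gas phase, and for the overall change a 32.7 kcal/mol reaction energy in electronic energy between the minima at the two ends of the path at ωB97M-V/def2-TZVP//B3LYP-D3(BJ)/def2-SVP in the gas phase. Set against the starting value, going from B3LYP-D3(BJ)/def2-SVP to ωB97M-V/def2-TZVP//B3LYP-D3(BJ)/def2-SVP, in electronic energy in the gas phase, raises the barrier, counted from the minimum at the reactant end of the path, by 5.1 kcal/mol.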